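How high is the barrier when this ring sheds carbon dioxide, and how close can someone come who works from the structures alone?

Let us begin with what the forecaster could see: the structures, the bonds that change, the level and the medium. It could see no number from the calculation, neither an energy nor a length. The reaction as drawn is `C[C:5]1=[C:7](C2CCC2)[CH2:3][C:4](=O)[O:9][CH2:6]1>>C[C:5]([C:7](C1CCC1)=[CH2:3])=[CH2:6].O=[C:4]=[O:9]`. As drawn, from left to right, this step is a retro-hetero-Diels-Alder loss of carbon dioxide from a 3,6-dihydro-2-pyranone to a diene.

Read the reactant ring atom by atom. C5 carries the methyl group and is double-bonded to C7, which carries the cyclobutyl group. C7 is bonded to the methylene carbon C3, C3 to the carbonyl carbon C4, C4 to the ring oxygen O9, O9 to the methylene carbon C6, and C6 is bonded back to C5. Two bonds break, C3-C4 and C6-O9. C4 and O9 leave with the carbonyl oxygen as carbon dioxide, and O9-C4 rises to a double bond. In the remaining carbon chain, C3-C7 and C5-C6 each rise to a double bond, and C7-C5 drops to a single bond.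

The forecaster reasoned that the ester oxygen would make C6-O9 the bond more willing to stretch. It expected C3-C4 to break somewhat behind, with C6-O9 stretched a little more at the transition state. Both bonds should be well past their normal lengths at that point, and both should still be far from broken. The forecaster judged the reaction close to thermoneutral in electronic terms, so it expected the transition state near the middle of the path. The forecaster reasoned that the barrier would have to pay for two strong single bonds partly broken at once, and it thought the methyl and cyclobutyl groups would shift that barrier only slightly.

Now let us turn to the calculation. It locates a transition state with a single imaginary frequency of 446i cm-1. The path has a single stage.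

Take the carbon-carbon bond, where the optimised structures have C3-C4 measuring 1.52 Å at the reactant end of the path and C3-C4 measuring 1.72 Å at the transition state. The forecast of 2.15 Å for C3-C4 was 0.43 Å too long. Now look at the carbon-oxygen bond, with C6-O9 measuring 1.43 Å at the reactant end of the path and C6-O9 measuring 2.24 Å at the transition state. The forecast of 2.25 Å for C6-O9 was 0.01 Å too long, which counts as a hit.

Lengths are one measure of a changing bond, and bond orders are another: by bond order is meant the Wiberg bond order in the IAO basis, by charge the IAO charge, at B3LYP-D3(BJ)/def2-SVP. For the two bonds that break, the bond order of C6-O9 at the transition state, 0.26, is smaller than that of C3-C4, 0.66. Around the ring, the saddle point has C3-C7 with a bond order of 1.24 at the transition state, C5-C6 with a bond order of 1.51 and O9-C4 with a bond order of 1.51. The drawn ring double bond appears as C7-C5 with a bond order of 1.33. C3-C4 stands at 31% of its change in bond order, while C6-O9 stands at 73% of its change in bond order. On average the two breaking bonds stand at 52% of their change in bond order. As for where the saddle point lies on the path, the blind forecast that the transition state would be central holds: this is a central transition state. At the transition state, C3-C4 is less advanced than C6-O9. Look at the imaginary mode itself: C3-C4 makes up 47% of the stretching of the two breaking bonds in the imaginary mode, and C6-O9 makes up 53% of the stretching of the two breaking bonds in the imaginary mode.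

You can also follow the charges on the atoms of the carbon-oxygen bond. The ring oxygen goes from O9 with a charge of -0.33 e at the reactant end of the path to O9 with a charge of -0.45 e at the transition state. Its carbon partner goes from C6 with a charge of -0.05 e at the reactant end of the path to C6 with a charge of -0.11 e at the transition state.

That leaves your question about the height, and for the energies the level is ωB97M-V/def2-TZVP//B3LYP-D3(BJ)/def2-SVP in the gas phase and the energies are given in electronic energy, unless something else is named; a barrier is counted from the minimum at the reactant end of the path. Reactant and products are separated by a reaction energy in electronic energy between the minima at the two ends of the path at ωB97M-V/def2-TZVP//B3LYP-D3(BJ)/def2-SVP in the gas phase that comes to 0.3 kcal/mol. The climb comes out as a 43.7 kcal/mol barrier in electronic energy above the minimum at the reactant end of the path at ωB97M-V/def2-TZVP//B3LYP-D3(BJ)/def2-SVP in the gas phase. The blind forecast of 42.0 kcal/mol for the barrier in electronic energy above the minimum at the reactant end of the path at ωB97M-V/def2-TZVP//B3LYP-D3(BJ)/def2-SVP in the gas phase was 1.7 kcal/mol too low, which counts as a hit.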